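Drawn out, the step reads `Oc1ccc(CNc2nc[n:2]c3c2[nH]nc3C(C)C)cc1OC.[CH3:1][Br:4]>>c1(CNc2nc[n+:2](c3c(n[nH]c23)C(C)C)[CH3:1])ccc(c(c1)OC)O.[Br-:4]`. N2 is a ring nitrogen with two ring neighbours: a carbon bearing one hydrogen and a fusion carbon shared with the five-membered ring. The next atom along from that fusion carbon bears the isopropyl group. C1 carries three hydrogens and Br4. The bond N2-C1 forms and C1-Br4 breaks, which leaves a formal positive charge on N2 and bromide as a separate anion. What happens here is a displacement of halide from an alkyl halide by the ring nitrogen of a pyridine-type heteroarene.

How high is the saddle point between these two sides? Which energy is meant by that height, and from which zero is it counted? A height needs a convention before it can be trusted: the zero is the separate molecules, in gas-phase electronic energy, except where stated. The origin of both energies and geometries is a neural network potential named OrbMol v2. On that convention, the step carries a 26.7 kcal/mol barrier, in electronic energy, above the isolated molecules. The barrier comes from a single starting conformer.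

Does that figure stay put once the vibrations are counted? The answer needs free energy, and free energy needs a decision about soft vibrations. The treatment of low modes after Grimme gives each vibration an entropy between that of a harmonic oscillator and that of a free rotor, nearer the rotor the softer the vibration, while zero-point energy and enthalpy stay harmonic. With this treatment this step carries a 39.4 kcal/mol barrier, in free energy (low modes treated after Grimme, at 298 K and 1 atm), above the separated molecules. Put as a shift, in free energy, the barrier counted from the isolated molecules lies 12.7 kcal/mol higher than in electronic energy.

One question remains: what happens to the height when the zero moves to the two partners in contact with each other? The step then carries a 30.0 kcal/mol barrier, in electronic energy, above the partners' complex. The distance between the two zeros can be stated directly: counting from the complex of both partners instead of the separate molecules puts 3.3 kcal/mol on the electronic barrier. In free energy, this same zero gives a 32.6 kcal/mol barrier, in free energy, above the two partners' complex. The potential was built to copy ωB97M-V in def2-TZVPD.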